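`C[CH:5](O)[C:2](C)(N)[O:9]N`

Four bonds are at issue in this case: C2-H5 and C5-O9 have to be made, C5-H5 and C2-O9 have to be broken. The reactant `C[CH:5](O)[C:2](C)(N)[O:9]N` carries the aminooxy group through O9 on C2, which also holds a methyl and an amino group; the neighbouring carbon C5 holds a methyl group, a hydroxyl group and the hydrogen H5. In the product `C[C:5](O)([O:9]N)[CH:2](C)N` the two migrating groups have changed places: O9 sits on C5 and the former H5 sits on C2. The carbon-carbon link between C2 and C5 is drawn the same on both sides, and the reacting atoms C2, C5, H5 and O9 form a ring of four atoms at the transition state.

The drawn structures leave several matters open. Do the four bond changes run together or one after the other? Where on the path does the transition state lie? How high is the barrier for such a double exchange between neighbouring carbons?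

Two conventions are needed for what comes next. For the energies, unless something else is named, an energy here is an electronic energy at B3LYP-D3(BJ)/def2-SVP in the gas phase, and a barrier is counted from the minimum at the reactant end of the path. For the bonds, the bond orders are of Wiberg's kind, in the IAO basis.

The path is followed from the reactant end, and the thing to look at there is where H5 and O9 stand relative to their old and new carbon partners. In the calculation, 1% into the stretch of the path in which the bonds change, the electronic energy at B3LYP-D3(BJ)/def2-SVP in the gas phase stands at 14.6 kcal/mol above the minimum at the reactant end of the path; C2-H5 is 2.13 Å long (bond order 0.00), C5-O9 is 2.54 Å long (0.01), C5-H5 is 1.11 Å long (0.92), C2-O9 is 1.74 Å long (0.71).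

What is the sequence of the oxygen's two bonds, the one it gives up at C2 and the one it takes on at C5? According to the computed path, along the path C5-O9 lags behind C2-O9. The same question can be put for the two changes at C2, where the oxygen leaves and the hydrogen arrives: along the path C2-H5 lags behind C2-O9. At C5 the roles are exchanged, with hydrogen leaving and oxygen arriving, and along the path C5-H5 changes before C5-O9. Whether these shifts fall into separate episodes is also settled: the path has a single stage.

As for the location of the saddle point, the transition state comes at 47% of the stretch of the path in which the bonds change, and judged by how far the bond changes have come, the transition state is central.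

The product end of the path is the next place to inspect, again with attention to the four distances around H5 and O9. There, 99% into the stretch of the path in which the bonds change, the electronic energy at B3LYP-D3(BJ)/def2-SVP in the gas phase stands at 12.3 kcal/mol above the minimum at the reactant end of the path; C2-H5 is 1.11 Å long (bond order 0.93), C5-O9 is 1.71 Å long (0.71), C5-H5 is 2.14 Å long (0.00), C2-O9 is 2.51 Å long (0.01).

There remains the height of the climb. The path itself has a barrier in electronic energy above the minimum at the reactant end of the path at B3LYP-D3(BJ)/def2-SVP in the gas phase that comes to 74.9 kcal/mol. Single-point refinement on the same geometries yields a barrier in electronic energy above the minimum at the reactant end of the path at ωB97M-V/def2-TZVP//B3LYP-D3(BJ)/def2-SVP in the gas phase that comes to 81.7 kcal/mol.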